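`C/[C:8](=[N:1]\N)[C@@H:2](O)[CH:4]=O`

The forecaster pictured the formyl carbon C4 as a bridge that would touch its old partner C2 and its new partner N1 at once. The reactant `C/[C:8](=[N:1]\N)[C@@H:2](O)[CH:4]=O` carries the formyl group on C2, next to the hydroxyl group, and C2 is joined to C8, which bears a methyl group and a double bond to N1. In the product `C/[C:8](=[CH:2]\O)[N:1](N)[CH:4]=O` the formyl group sits on N1, and C8 is joined to C2 by a double bond. Read off the drawn structures, C2-C4 breaks and C4-N1 forms, while C8-N1 drops to a single bond and C2-C8 rises to a double bond.

The forecaster reasoned that the lone pair on nitrogen would act as the nucleophile and pull the carbonyl carbon across. It reasoned that a carbonyl carbon could take up electron density from nitrogen while its old bond loosened, and that this should make the shift easier than that of a plain alkyl group. The hydroxyl group was expected to help the developing double bond, and the terminal amino group was expected to help the nitrogen give up its lone pair. Against this the forecaster argued that a neutral shift without a catalyst would have to pay for stretching a carbon-carbon single bond while the nitrogen should still be partly tied up in its double bond. A costly climb was therefore expected. For the geometry the forecaster pictured a roughly balanced bridge, with the old bond stretched and the new contact expected to be slightly tighter, since it thought that carbon-nitrogen bonding contracts sooner. The forecaster judged the two end points to be alike in stability, and it reasoned that the bridged structure should stand midway along the path.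

In the calculation the reacting atoms N1, C8, C2 and C4 form a ring of four atoms at the saddle point, which has a single imaginary frequency of 516i cm-1. The departing bond starts with C2-C4 measuring 1.52 Å at the reactant end of the path, and the optimised saddle point has C2-C4 measuring 2.01 Å at the transition state. On this bond, the forecast of 2.00 Å for C2-C4 came out 0.01 Å too short, which counts as a hit. The arriving bond appears in the same structure with C4-N1 measuring 1.50 Å, against C4-N1 measuring 1.38 Å at the product end of the path. The blind forecast of 1.95 Å for C4-N1 at the transition state came out 0.45 Å too long.

The question of height comes next, and for it a convention is needed: energies are given in electronic energy at ωB97M-V/def2-TZVP//B3LYP-D3(BJ)/def2-SVP in the gas phase, unless something else is named, and a barrier is counted from the minimum at the reactant end of the path. The two minima are linked by a -0.9 kcal/mol reaction energy in electronic energy between the minima at the two ends of the path at ωB97M-V/def2-TZVP//B3LYP-D3(BJ)/def2-SVP in the gas phase. The climb to the four-membered saddle point is a barrier in electronic energy above the minimum at the reactant end of the path at ωB97M-V/def2-TZVP//B3LYP-D3(BJ)/def2-SVP in the gas phase that comes to 54.6 kcal/mol. Set against this value, the blind forecast of 42.0 kcal/mol for the barrier in electronic energy above the minimum at the reactant end of the path at ωB97M-V/def2-TZVP//B3LYP-D3(BJ)/def2-SVP in the gas phase came out 12.6 kcal/mol too low.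

What remains is how far along the path the saddle point stands. Here charges are IAO charges and bond orders are Wiberg bond orders in the IAO basis, at B3LYP-D3(BJ)/def2-SVP. The computed structure shows a bond order of 0.88 for C4-N1 at the transition state and a bond order of 0.43 for C2-C4. In terms of progress, C4-N1 has made 74% of its change in bond order, and C2-C4 has made 57% of its change in bond order. On average the two forming and breaking bonds stand at 65% of their change in bond order. As to the position of the saddle point, the blind forecast that the transition state would be central does not hold: the transition state is late.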